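Which bonds change in the step below, and how high is its barrier? In `C[C:9](=[O:4])/[CH:5]=[C:2](/c1ccoc1)[CH3:3]>>C/[C:9]([OH:4])=[CH:5]/[C:2](c1ccoc1)=[CH2:3]`, the carbonyl carbon C9 bears a methyl group and the oxygen O4, and a single bond joins it to C5. C5 carries one hydrogen and a double bond to C2. C2 bears a furan ring, attached through a ring carbon that is not next to the ring oxygen, and the methyl carbon C3, whose three hydrogens include H3. The step drawn here, read from left to right, is a [1,5] sigmatropic shift of hydrogen from a methyl group, cis to the carbonyl group, to the oxygen of an enone or enal, giving a dienol. The reacting atoms form the chain C3, C2, C5, C9, O4, with C3 and O4 as its two ends, and H3 starts on C3. The H3-C3 bond breaks and the H3-O4 bond forms. C9-O4 drops to a single bond and C5-C9 rises to a double bond. C2-C5 drops to a single bond and C3-C2 rises to a double bond. The product `[CH2:3]=[C:2](/[CH:5]=[C:9](/C)[OH:4])c1ccoc1` is the dienol: O4 is now a hydroxyl oxygen, C3 is a methylene end with two hydrogens, and a single bond links the two new carbon-carbon double bonds. In this class one molecule passes through the saddle point; its barriers here are measured from the reactant at its lowest located minimum, at B3LYP-D3(BJ)/def2-SVP, on that level's own geometries and harmonic frequencies, the gas ideal at 1 atm, 298.15 K. To reach a free energy of activation the electronic barrier is corrected for zero-point energy, for thermal enthalpy and, through minus the temperature times its change, for entropy. The correction of -1.7 kcal/mol carries this step's electronic barrier, 27.7 kcal/mol, to the barrier in free energy, 26.0 kcal/mol. The class is counted over 225 steps: their median correction is -1.6 kcal/mol, and four in five of them fall between -2.0 kcal/mol and -1.2 kcal/mol; the step told here lies inside that range. The class's lesson for a further step: electronic barrier less 1.6 kcal/mol for the barrier in free energy; a margin of 0.4 kcal/mol covered at least four in five counted steps. On this step the rule predicts 26.1 kcal/mol, the calculation finds 26.0 kcal/mol, 0.1 kcal/mol away, inside the margin.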